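`Fc1cccc(C[S@H+:7][SiH2-:9])c1`

What barrier does this hydrogen shift have in two kinds of calculation, and what do I allow for on a next step like it?

Let us begin with the atoms that react. Sulfur S7 carries three groups: the hydrogen H7, the silicon Si9, and a methylene joined to a benzene ring, and that ring has a fluorine meta to the methylene. Si9 carries two hydrogens of its own besides its bond to S7. The reaction as drawn is `Fc1cccc(C[S@H+:7][SiH2-:9])c1>>Fc1cccc(C[S:7][SiH3:9])c1`.

As drawn, from left to right, this step is a shift of a hydrogen from sulfur to silicon in the Lewis adduct of a silylene with a single thiol molecule, the second half of the insertion into the S-H bond, computed in the gas phase.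

In the reactant, the thiol part is S7 with H7 and the fluorinated benzyl group, and the silylene part is Si9 with its two hydrogens. S7 bears a formal positive charge and Si9 a formal negative one. In the step, the S7-H7 bond breaks and the Si9-H7 bond forms. The product is neutral: new in it is H7 on silicon, which now bears three hydrogens, while S7 bears only the methylene carbon and Si9.

Barriers from the reactant at its lowest located minimum, in electronic energy, in the gas phase, on geometries optimised at B3LYP-D3(BJ)/def2-SVP. Between M06-2X/def2-TZVP and ωB97M-V/def2-TZVP this step's barrier moves by +1.0 kcal/mol: from 18.2 kcal/mol to 19.2 kcal/mol. The median move among 141 steps of its class computed alike is +1.0 kcal/mol; eight of ten of those steps lie between +0.7 kcal/mol and +1.3 kcal/mol: this step lies inside that span. For a next step of this class computed alike, add the class's median to its barrier at M06-2X/def2-TZVP and allow 0.3 kcal/mol either way for the barrier at ωB97M-V/def2-TZVP: the sum lay that near in eight of ten or more of the steps counted. With no median added, this step's two barriers, 18.2 kcal/mol and 19.2 kcal/mol, are 1.0 kcal/mol apart; the sum comes to 19.2 kcal/mol with the median, 0.0 kcal/mol away: within the allowance. This step is itself among the 141 steps counted.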